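`COC(=O)C[N+:5](=[CH2:2])[O-:7].C[C:9]#[C:6]Br`

Two bonds have to be made in this step, C2-C6 and O7-C9, and none has to be broken outright. They join `[CH2:2]=[N+:5]([O-:7])CC(=O)OC`, whose C2 is a methylene carbon doubly bonded to N5 and whose O7 carries the formal negative charge on the same nitrogen, to the alkyne `C[C:9]#[C:6]Br`, in which C6 bears the bromine and C9 the methyl group. With labels, the step is `COC(=O)C[N+:5](=[CH2:2])[O-:7].C[C:9]#[C:6]Br>>COC(=O)C[N:5]1[CH2:2][C:6](Br)=[C:9](C)[O:7]1`. In the drawn structures C2-N5 drops to a single bond, and the triple bond C6-C9 is left as the double bond of the product `COC(=O)CN1CC(Br)=C(C)O1`. At the saddle point the reacting atoms form a ring of five atoms. The saddle point and the minima on both sides were optimised at B3LYP-D3(BJ)/def2-SVP, and every other level discussed below is a single point on those geometries.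

What remains open is a matter of numbers. How high is the barrier at the geometry's own level? What does each of the other levels give for the same saddle point? How much energy is released, level by level? On the convention, what follows is electronic energy at B3LYP-D3(BJ)/def2-SVP in the gas phase wherever nothing else is named, with each barrier counted from the separated molecules. The optimisation level itself yields a barrier in electronic energy above the separated molecules at B3LYP-D3(BJ)/def2-SVP in the gas phase that comes to 3.8 kcal/mol.

For the whole set of levels, the barrier in electronic energy above the separated molecules in the gas phase, always with the saddle point and the minima on both sides as optimised at B3LYP-D3(BJ)/def2-SVP, comes to 3.8 kcal/mol at B3LYP-D3(BJ)/def2-SVP, 12.8 kcal/mol at B3LYP/6-31G(d), 14.1 kcal/mol at B3LYP/def2-SVP, 2.4 kcal/mol at B3LYP-D3(BJ)/6-31G(d), 8.6 kcal/mol at B3LYP-D3(BJ)/def2-TZVP and 12.4 kcal/mol at ωB97X-D/def2-TZVP.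

The reaction energies are treated apart. The geometry's own level has a reaction energy in electronic energy between the separate, relaxed molecules of the two sides at B3LYP-D3(BJ)/def2-SVP in the gas phase that comes to -59.8 kcal/mol. Without the dispersion term, the calculation finds a reaction energy in electronic energy between the separate, relaxed molecules of the two sides at B3LYP/6-31G(d)//B3LYP-D3(BJ)/def2-SVP in the gas phase that comes to -53.0 kcal/mol and a reaction energy in electronic energy between the separate, relaxed molecules of the two sides at B3LYP/def2-SVP//B3LYP-D3(BJ)/def2-SVP in the gas phase that comes to -49.7 kcal/mol. With the term in place come a reaction energy in electronic energy between the separate, relaxed molecules of the two sides at B3LYP-D3(BJ)/6-31G(d)//B3LYP-D3(BJ)/def2-SVP in the gas phase that comes to -63.1 kcal/mol and a reaction energy in electronic energy between the separate, relaxed molecules of the two sides at B3LYP-D3(BJ)/def2-TZVP//B3LYP-D3(BJ)/def2-SVP in the gas phase that comes to -52.0 kcal/mol. The remaining level supplies a reaction energy in electronic energy between the separate, relaxed molecules of the two sides at ωB97X-D/def2-TZVP//B3LYP-D3(BJ)/def2-SVP in the gas phase that comes to -56.5 kcal/mol.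

The shifts against the geometry's own level are taken in the same order. Going from B3LYP-D3(BJ)/def2-SVP to B3LYP/6-31G(d)//B3LYP-D3(BJ)/def2-SVP, in electronic energy in the gas phase, raises the barrier, counted from the separated molecules, by 9.0 kcal/mol. Going from B3LYP-D3(BJ)/def2-SVP to B3LYP-D3(BJ)/6-31G(d)//B3LYP-D3(BJ)/def2-SVP, in electronic energy in the gas phase, lowers the barrier, counted from the separated molecules, by 1.4 kcal/mol. Going from B3LYP-D3(BJ)/def2-SVP to B3LYP-D3(BJ)/def2-TZVP//B3LYP-D3(BJ)/def2-SVP, in electronic energy in the gas phase, raises the barrier, counted from the separated molecules, by 4.8 kcal/mol. Going from B3LYP-D3(BJ)/def2-SVP to ωB97X-D/def2-TZVP//B3LYP-D3(BJ)/def2-SVP, in electronic energy in the gas phase, raises the barrier, counted from the separated molecules, by 8.6 kcal/mol. The dispersion term has its own entry: at B3LYP-D3(BJ)/def2-SVP, in electronic energy, the D3(BJ) dispersion term lowers the barrier, counted from the separated molecules, by 10.3 kcal/mol.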